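Look at this step with me: `CC(C)(C)O[C@:4](Oc1ccccc1)([N@H+:8](CCCCC(=O)O)Cc1cc2cccc(-c3ccc4ccccc4c3)c2s1)[O-:5].[nH:9]1[c:10](=[O:6])cccc1>>c1cc(ccc1)O[C@:4]([OH:5])([N:8](CCCCC(=O)O)Cc1sc2c(cccc2c1)-c1ccc2ccccc2c1)OC(C)(C)C.[OH:6][c:10]1cccc[n:9]1`.

What strikes you in that drawing? The forecaster thought of the two charged sites on one carbon, C4: a negative oxygen O5 and a protonated nitrogen N8. It pictured the pyridone as a bridge between those two sites. The step is a proton relay via 2-pyridone which converts a zwitterionic tetrahedral adduct into the neutral one. Read the drawing once more and you can name the bonds involved: O5-H9 and H8-O6 form, while N8-H8 and N9-H9 break.

So how high should the barrier be? The forecaster reasoned that the bare oxygen O5 would be by far the strongest base present. It expected O5 to be pulling on H9 before any transfer. The proton H8 on N8 should be acidic and should lie close to O6. The forecaster judged that the cyclic arrangement would need little reorganisation of the heavy atoms. It expected the main cost to lie in bringing those atoms closer and in distorting the ring.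

And what should the transition state look like? The forecaster reasoned that moving H9 onto O5 would quench the most concentrated charge. It therefore expected H9 to stand past its midpoint and nearer O5. The O5-H9 distance should be only modestly longer than a normal hydroxyl bond, and N9-H9 should be substantially stretched.

Now you leave the forecast and open the calculation. Before any energy, here is the convention for you: barriers count from the path's first minimum, in gas-phase electronic energy, where nothing else is named; at the start of the path the molecules form a single complex. Behind both energies and geometries stands a neural network potential named OrbMol v2.

How high is the step, then? The calculation returns a 5.1 kcal/mol barrier. The blind guess of 3.0 kcal/mol for the barrier turned out 2.1 kcal/mol too low. For the step as a whole, you can note a reaction energy of -1.3 kcal/mol from the first minimum to the last, with the products still together as one complex. The path began from a single starting conformer.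

Next come the structures, and you should take the two protons one at a time. Begin with H8, where you find N8-H8 of length 1.04 Å at the start of the path, and at the transition state N8-H8 at 1.10 Å in the transition state. Its partner O6 gives an H8-O6 length of 1.50 Å in the transition state, and the product has H8-O6 measuring 1.00 Å at the path's product end.

What do the bonds themselves say? The bond orders are Wiberg's, from GFN2-xTB. Now, how far has each bond changed at the transition state? For H8 you read an N8-H8 bond order of 0.69 at the saddle point beside an H8-O6 bond order of 0.19. For H9 you read an N9-H9 bond order of 0.36 beside an O5-H9 bond order of 0.51. Among the heavy atoms, you can add a C4-O5 bond order of 1.12 and an O6-C10 bond order of 1.39.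

Now the distances around H9. On the N9 side you have N9-H9 at 1.05 Å at the path's reactant end, and the saddle point shows an N9-H9 distance of 1.36 Å in the transition state. The guess of 1.40 Å for N9-H9 was 0.04 Å too long. What about the O5 side? The product carries O5-H9 at 0.99 Å at the path's end, and the saddle point carries O5-H9 at 1.14 Å in the transition structure. The forecast of 1.12 Å for O5-H9 lay 0.02 Å too short. The potential was fitted to ωB97M-V with def2-TZVPD. A correction fitted to DFT on similar steps lowered the energy of the saddle point by three tenths of a kcal/mol.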